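Let us begin at the reactant end of the path, before any bond has started to change. Here is the reaction as drawn, and I want you to read it from left to right: `CCC(=O)c1ccc(/[N:8]=[C:1](\C)[N:5]=[N+:4]=[N-:9])cc1>>CCC(=O)c1ccc(-[n:8]2[c:1](C)[n:5][n:4][n:9]2)cc1`. As drawn, from left to right, this step is an azide-tetrazole ring closure.

Now look at the left-hand side. What do you have? An azide group hangs on a carbon, C1, and C1 is also double-bonded to a further nitrogen, N8. Walk along the azide from C1. N5 is the nitrogen bonded to C1, N4 stands in the middle with a formal positive charge, and N9 stands at the end with a formal negative charge. The reacting atoms belong to an open chain here, and you can trace it from N8 through C1, N5 and N4 to N9.

And the right-hand side? The product holds a five-membered ring of four nitrogens and one carbon, and it carries no formal charges as drawn. The ring members are the atoms of that chain, and the two ends of the chain are now joined.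

Which bond is new? N8-N9 forms, and that closes the ring. What happens at C1? Read the drawn structures and you find two changes there: C1-N5 rises to a double bond, and N8-C1 drops to a single bond. Further along the chain, N5-N4 also drops to a single bond. Is any link of the chain lost? No, the atoms stay connected to one another, and nothing leaves the molecule.

What does this step bear at its reacting atoms? N8 carries a benzene ring on both sides of the arrow, and C1 carries a methyl group. N5, N4 and N9 carry no substituent at all. Where is the rest of the molecule? The benzene ring has one further group, a propanoyl group, and you find it para to N8. Its carbonyl carbon is bonded directly to the ring and stands apart from the atoms that react.

A bond's progress is the share made of its change in Wiberg bond order from end to end of the path; the energies, electronic, in the gas phase, at B3LYP-D3(BJ)/def2-SVP, count from the minimum at the reactant end of the path. 14.6 kcal/mol is the barrier, -10.5 kcal/mol the reaction energy. At the saddle point N8-N9 measures 2.15 Å (bond order 0.33). At the saddle point the forming bond has come 25% of its way; its class, 382 steps computed alike, has a median of 36%, with eight of ten from 23% to 39%: this step lies inside that span. Cut in two at their median reaction energy, +0.9 kcal/mol, these steps part so: the half with the lower reaction energies has its saddle points at a median of 25%, the other half at 38%: in this class the bonds have come less far at the saddle points of the steps with the lower reaction energies; this step is of the half with the lower reaction energies. Its class beside two others computed alike, in the order of their median reaction energies; each gives that median and the median of how far the bonds have come at the saddle points: 145 steps of the kind a 1,3-dipolar cycloaddition of an azide to an alkyne: -66.6 kcal/mol, 22%; 97 steps of the kind a transfer of two hydrogens from an amine borane to a carbonyl group: -15.3 kcal/mol, 38%; this step's own class, 382 steps: +0.9 kcal/mol, 36%. On a next step of this step's class allow for 13 points to either side of the class's median: eight of ten or more of its steps lie within that; less far the lower that next step's reaction energy. At the more reliable ωB97M-V/def2-TZVP the median reaction energy for this step's class would be about -5 kcal/mol in place of +0.9 kcal/mol, so over half of the steps counted for it are downhill, not uphill.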